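Two bonds have to be made in `CN(C)C(=O)[CH:8]=[N+:5]=[N-:7].COC[C:4]#[CH:9]>>COC[C:4]1=[CH:9][C@H:8](C(=O)N(C)C)[N:5]=[N:7]1`, and they are C8-C9 and N7-C4. Let us read the left side. C8 carries one hydrogen and the dimethylamide group, and it is double-bonded to N5, which is in turn double-bonded to the terminal N7. N5 bears the formal positive charge and N7 the formal negative one. On the other partner, C4 and C9 are joined by a triple bond; C9 is the terminal carbon with its hydrogen, and C4 carries the methoxymethyl group. On the right, C8-N5 drops to a single bond, and C9-C4 is drawn double where it was drawn triple. None of the drawn bonds breaks outright. The atoms C4, C9, C8, N5 and N7 close up, so the product as drawn has a ring of five atoms. The step drawn here, read from left to right, is a 1,3-dipolar cycloaddition of a diazo compound to an alkyne.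

Now we look for the saddle point that joins these two sides. It and the minima on both sides are optimised at B3LYP-D3(BJ)/def2-SVP in the gas phase, and each other level we use is a single point on those geometries. At the saddle point the reacting atoms form a ring of five atoms, and the carbonyl group on C8 is s-trans. How high does that saddle point stand above the separated molecules? How far does the number differ when we change the level and leave the structures alone? And what do the levels say about the two ends of the path? Energies are given in electronic energy at B3LYP-D3(BJ)/def2-SVP in the gas phase and a barrier is counted from the separated molecules, unless something else is named.

We take the other four levels in the order their names suggest: one functional and then another on one basis set, then a second basis set with the latter functional, and then a further functional on that second basis set. For the opening single point, going from B3LYP-D3(BJ)/def2-SVP to B3LYP/6-31G(d)//B3LYP-D3(BJ)/def2-SVP, in electronic energy in the gas phase, raises the barrier, counted from the separated molecules, by 4.9 kcal/mol (this shift includes the effect of dropping the dispersion correction). Holding that basis set and exchanging the functional, going from B3LYP-D3(BJ)/def2-SVP to M06-2X/6-31G(d)//B3LYP-D3(BJ)/def2-SVP, in electronic energy in the gas phase, raises the barrier, counted from the separated molecules, by 1.9 kcal/mol. Now we keep that functional and exchange the basis set: going from B3LYP-D3(BJ)/def2-SVP to M06-2X/def2-TZVP//B3LYP-D3(BJ)/def2-SVP, in electronic energy in the gas phase, raises the barrier, counted from the separated molecules, by 6.3 kcal/mol. A final exchange of functional on that basis set closes the four: going from B3LYP-D3(BJ)/def2-SVP to ωB97X-D/def2-TZVP//B3LYP-D3(BJ)/def2-SVP, in electronic energy in the gas phase, raises the barrier, counted from the separated molecules, by 6.5 kcal/mol.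

Those are differences, each counted from the level of the geometry. What is the barrier itself, written out in the same order, with the geometry's own level at the head? Level after level on the same structures (the saddle point and the minima on both sides, from B3LYP-D3(BJ)/def2-SVP), the barrier in electronic energy above the separated molecules in the gas phase reads 14.0 kcal/mol at B3LYP-D3(BJ)/def2-SVP, 18.9 kcal/mol at B3LYP/6-31G(d), 15.9 kcal/mol at M06-2X/6-31G(d), 20.3 kcal/mol at M06-2X/def2-TZVP and 20.5 kcal/mol at ωB97X-D/def2-TZVP.

Now the two ends of the path. Where do the relaxed product and the separate reactants stand relative to each other, level by level? We begin again with the level of the geometry, where the calculation gives a reaction energy of -51.4 kcal/mol in electronic energy between the separate, relaxed molecules of the two sides at B3LYP-D3(BJ)/def2-SVP in the gas phase. Next comes a reaction energy of -48.0 kcal/mol in electronic energy between the separate, relaxed molecules of the two sides at B3LYP/6-31G(d)//B3LYP-D3(BJ)/def2-SVP in the gas phase. The computed series continues with a reaction energy of -55.8 kcal/mol in electronic energy between the separate, relaxed molecules of the two sides at M06-2X/6-31G(d)//B3LYP-D3(BJ)/def2-SVP in the gas phase. Then we write down a reaction energy of -46.9 kcal/mol in electronic energy between the separate, relaxed molecules of the two sides at M06-2X/def2-TZVP//B3LYP-D3(BJ)/def2-SVP in the gas phase. We close the board with a reaction energy of -50.5 kcal/mol in electronic energy between the separate, relaxed molecules of the two sides at ωB97X-D/def2-TZVP//B3LYP-D3(BJ)/def2-SVP in the gas phase.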